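Read from the structures, `Brc1ccc([C:2]#[N+:6][S-:1])cc1.C[C:3]#[C:7]Br>>C[c:3]1[c:2](-c2ccc(Br)cc2)[n:6][s:1][c:7]1Br` places a para-bromophenyl group on C2, a methyl group on C3 and a bromine atom on C7. The step drawn here, read from left to right, is a 1,3-dipolar cycloaddition of a nitrile sulfide to an alkyne. Of the two reactants, the one holding sulfur is the nitrile sulfide: C2 is triple-bonded to N6, N6 bears a formal positive charge, and S1, the terminal atom, bears a formal negative charge. The other reactant is an alkyne with two different ends: C3 and C7 are joined by a triple bond, and each carries one substituent. Two bonds form, C2-C3 and S1-C7, joining the methyl-bearing alkyne carbon to the aryl-bearing carbon and the bromine-bearing alkyne carbon to sulfur. They close a five-membered ring of C2, C3, C7, S1 and N6, an isothiazole, drawn with no formal charges. The triple bonds C2-N6 and C3-C7 of the reactants stand in the product as ring bonds. No structure was relaxed in a solvent model: each such model acts on the gas-phase geometries as they are; each barrier stands above the separated molecules; barriers are told in electronic energy, at B3LYP-D3(BJ)/def2-SVP. In the gas phase this step's barrier is 11.0 kcal/mol; in a conductor-like polarizable continuum model of acetonitrile it is 12.8 kcal/mol, and the shift is +1.8 kcal/mol. Among the steps counted for the class, 413 in all, the shift of the barrier has +2.5 kcal/mol as its median and +1.9 kcal/mol to +3.8 kcal/mol as the span of eight in ten; this step belongs to those counted and lies below that span. When a further step of the class is taken up, add 2.5 kcal/mol to its barrier in the gas phase to estimate the one in the conductor-like model of acetonitrile; that estimate has a margin of 1.3 kcal/mol, the farthest that the span runs from its median; that margin is on the change of medium alone; with 1.3 kcal/mol of margin on 2.5 kcal/mol, eight cases of ten share the sign of the shift, while its size runs from +1.9 kcal/mol to +3.8 kcal/mol. This step's barrier by the rule is 11.0 kcal/mol plus 2.5 kcal/mol, which is 13.5 kcal/mol; computed in the conductor-like model of acetonitrile, the barrier is 12.8 kcal/mol, and that leaves 0.7 kcal/mol, inside the margin; without the 2.5 kcal/mol of the rule the gap is 1.8 kcal/mol; the margin goes by the span's longer side, so a step past the end that lies nearer the median may still be inside it.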